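Which bonds change in the step `C[C:4](=[CH:3][CH-:5][N+:8](C1CCC1)=[CH2:6])[CH3:1]>>C[C:4](/[CH:3]=[CH:5]\[N:8](C1CCC1)[CH3:6])=[CH2:1]`, and how high is its barrier? H1-C6 forms and H1-C1 breaks. As drawn, from left to right, this step is a [1,6] shift of hydrogen from a methyl group, cis to the dipole on the far carbon of the vinyl group, to the methylene end of a vinyl azomethine ylide, giving an N-methyl-1-aminodiene. The chain from C1 through C4, C3, C5 and N8 to C6 holds six atoms. In the reactant, N8 carries the formal positive charge and C5 the formal negative charge. N8 is double-bonded to the methylene carbon C6, single-bonded to C5, and bears a cyclobutyl group. C5 carries one hydrogen and is joined to C3, which is double-bonded to C4. C4 bears two methyl groups, and C1, the carbon of one of them, holds H1. In the product, C1-C4 rises to a double bond, and C1 is a methylene end. C3-C5 rises to a double bond, with C4 and N8 cis across it, and C4-C3 drops to a single bond. N8-C6 drops to a single bond, C6 is a methyl group on N8, and the product carries no formal charges. The geometries come from B3LYP-D3(BJ)/def2-SVP; the barriers, electronic energies in the gas phase, count from the reactant at its lowest located minimum. From B3LYP-D3(BJ)/def2-SVP to ωB97M-V/def2-TZVP this step's barrier goes from 7.1 kcal/mol to 9.2 kcal/mol: by +2.1 kcal/mol. The class's own record, 127 steps computed alike: a median move of +2.3 kcal/mol, eight of ten from +1.2 kcal/mol to +3.3 kcal/mol: this step lies inside that span. For a next step computed alike expect the barrier at ωB97M-V/def2-TZVP within 1.1 kcal/mol of its barrier at B3LYP-D3(BJ)/def2-SVP plus the class's median: eight of ten or more of the counted steps lay inside. This step itself: 7.1 kcal/mol at B3LYP-D3(BJ)/def2-SVP against 9.2 kcal/mol at ωB97M-V/def2-TZVP, 2.1 kcal/mol apart; with the median added 9.4 kcal/mol, 0.2 kcal/mol apart: within the allowance. This step belongs to the 127 steps counted.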